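`O=c1o[cH:9][cH:5][cH:6][cH:1]1.c1ccc([CH:7]=[CH2:3])nc1>>O=C1O[C@H:9]2[CH:5]=[CH:6][C@@H:1]1[C@H:7](c1ccccn1)[CH2:3]2`

`O=c1o[cH:9][cH:5][cH:6][cH:1]1.C1CC1[CH:7]=[CH2:3]>>O=C1O[C@@H:9]2[CH:5]=[CH:6][C@H:1]1[C@@H:7](C1CC1)[CH2:3]2`

The pair shown is made of two reactions of a single class: each time, from left to right as drawn, a Diels-Alder reaction of a 2-pyrone with an alkene.

The single change between the two reactions is the group on C7: a pyridine ring in the 2-pyridyl member, a three-membered carbon ring in the cyclopropyl member. The 2-pyridyl group is joined to C7 through the ring carbon next to its nitrogen, the cyclopropyl group through one carbon of its ring. On the left-hand side of each reaction stand two separate molecules: the pyrone, a six-membered ring of one oxygen and five carbons that carries a carbonyl group, and the alkene, whose double bond links C7 to the methylene end C3. In the pyrone, C9 is bonded to the ring oxygen and C1 to the carbonyl carbon, with C5 and C6 between them. On the right-hand side stands one bicyclic molecule. Two bonds form, C1-C7 and C9-C3. C7-C3 drops to a single bond, as do C1-C6 and C5-C9, and C6-C5 rises to a double bond. No two atoms bonded on the left-hand side come apart on the right-hand side. The product holds a six-membered ring of carbon atoms alone, bridged by the ester link of the former pyrone. The changed group sits directly on an atom whose bonds change, on both sides. On the left-hand side, C7 is an alkene carbon carrying the group; on the right-hand side, C7 is a ring atom bonded to C1, C3 and the group. C9 lies two bonds from C7, through C3.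

Structures are not part of the comparison: reactants and products are those optimised at B3LYP-D3(BJ)/def2-SVP for both levels; one definition serves both members: right-hand side less left-hand side, taken between the separate, relaxed molecules of the two sides; the four reaction energies are electronic energies, computed for the gas phase; lower means further towards the negative; at 1.0 kcal/mol or less apart, two reaction energies are too close to call. The 2-pyridyl member's reaction energy at B3LYP/def2-SVP amounts to -14.8 kcal/mol, the cyclopropyl member's to -16.8 kcal/mol; the two differ by 2.0 kcal/mol, with the cyclopropyl member the lower. At B3LYP-D3(BJ)/def2-SVP the reaction energy of the 2-pyridyl member is -24.3 kcal/mol and that of the cyclopropyl member -25.6 kcal/mol; the difference comes to 1.3 kcal/mol, and the lower value belongs to the cyclopropyl member. Run the cyclopropyl member's reaction forwards and the 2-pyridyl member's backwards, on paper: the energy of that exchange is the cyclopropyl member's reaction energy less the 2-pyridyl member's. Between B3LYP/def2-SVP and B3LYP-D3(BJ)/def2-SVP the shifts in reaction energy are -9.5 kcal/mol for the 2-pyridyl member, -8.8 kcal/mol for the cyclopropyl member; the difference was -2.0 kcal/mol and becomes -1.3 kcal/mol: a change of 0.7 kcal/mol. For 168 counted pairs from 123 reactions of the class, one reaction energy shifts by 9.7 kcal/mol and a pair's difference by 0.7 kcal/mol (median sizes); in eight pairs out of ten the difference changes by 1.2 kcal/mol at most; a lower member can be named at B3LYP/def2-SVP in 125 pairs: at B3LYP-D3(BJ)/def2-SVP the same member is lower in 107, the other in none, and the call is too close in 18; the pairs counted for the class include this pair. Looking ahead to the next pair of this class, the difference at B3LYP/def2-SVP is kept as the estimate at B3LYP-D3(BJ)/def2-SVP, with 1.2 kcal/mol either way covering eight cases out of ten; in 107 of the 125 ranked pairs the lower member stays the same; a difference changes by 0.7 kcal/mol in the median, a reaction energy on its own shifts by 9.7 kcal/mol: at least twice as much; what is measured is the change of level, not the error of either level. This pair's own difference changes by 0.7 kcal/mol between the two settings, within the rule's 1.2 kcal/mol; at B3LYP/def2-SVP as at B3LYP-D3(BJ)/def2-SVP, the lower reaction energy belongs to the cyclopropyl member.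

How often such an estimate holds was counted on some computed cases of the class; for further cases it may hold less often.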